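Student: When these two molecules join to make a ring, what happens to the bonds along the way, and how high is the climb?

Let us start with what the drawings show. The first partner is `CC(=O)[N-:6][N+:4](C)=[CH2:5]`. Its three reacting atoms stand in a row: C5, N4 and N6. C5 is a methylene end, drawn with a double bond to N4. N4 carries a methyl group and the formal positive charge. N6 carries the formal negative charge and is bonded to the carbonyl carbon of an acetyl group. The second partner is propene, `C[CH:3]=[CH2:8]`. Here C3 bears the methyl group and C8 is the unsubstituted methylene end, and the two are drawn with a double bond between them.

Now look at the product, `CC(=O)[N:6]1[N:4](C)[CH2:5][C@@H:3](C)[CH2:8]1`. It holds a five-membered ring, with a carbon and a nitrogen of the first partner each joined to a carbon of propene. C5-C3 forms, which ties the methylene end of the first partner to the methyl-bearing carbon of propene. N6-C8 forms, which ties the acylated nitrogen to the methylene end of propene. C5-N4 drops to a single bond, and C3-C8 drops to a single bond as well. The formal charges on N4 and N6 are gone in the product. The transition state that was located has the exo shape.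

That leaves several things open. Where on the path does the transition state lie? Does the path hold a resting place between the two bond formations? How far has each of the two new bonds come at a given point? And how high is the barrier?

Two conventions are needed to read what comes next. For the bonds, by bond order is meant the Wiberg bond order in the IAO basis. For the energies, unless something else is named, an energy here is an electronic energy at B3LYP-D3(BJ)/def2-SVP in the gas phase, and a barrier is counted from the complex of the two partners.

Begin at the reactant end and look at the two gaps that have to close, from C5 to C3 and from N6 to C8. In the calculation, at 3% of the stretch of the path in which the bonds change the electronic energy at B3LYP-D3(BJ)/def2-SVP in the gas phase is 3.6 kcal/mol above the complex of the two partners, with C5-C3 at 2.87 Å (bond order 0.05), N6-C8 at 2.68 Å (0.06).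

Next comes the top of the profile. As to its place, the transition state comes at 45% of the stretch of the path in which the bonds change. Judged by how far the bond changes have come, the transition state is early. The computed profile has a barrier in electronic energy above the complex of the two partners at B3LYP-D3(BJ)/def2-SVP in the gas phase that comes to 9.3 kcal/mol. A single-point energy on the same geometries yields a barrier in electronic energy above the complex of the two partners at ωB97M-V/def2-TZVP//B3LYP-D3(BJ)/def2-SVP in the gas phase that comes to 13.2 kcal/mol.

What about a resting place on the way? On this, the path runs in one stage. For the progress of the two new bonds, each has its own mark on the path: C5-C3 is half changed at 54% of the stretch of the path in which the bonds change, and N6-C8 is half changed at 61% of that stretch.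

Last, go to the product end and look again at the same two contacts, now as ring bonds, and at the energy beside them. There, at 99% of the stretch of the path in which the bonds change the electronic energy at B3LYP-D3(BJ)/def2-SVP in the gas phase is 30.2 kcal/mol below the complex of the two partners, with C5-C3 at 1.57 Å (bond order 0.96), N6-C8 at 1.63 Å (0.90).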